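Let us begin with what the forecaster could see, and what not. It had the two structures, the bonds that change, the level and the medium. It had no number from the calculation. You have the same starting material in front of you: `C[c:4]1[c:9](N)[n:6][nH][cH:3]1` goes to `C[C:4]1=[C:9](N)[N:6]2N[C@@H:3]21`.

What can you read off the drawing? The reactant is a five-membered ring with two neighbouring nitrogen atoms. C4 carries a methyl group and C9 an amino group. C3 is bonded to the ring nitrogen that holds a hydrogen, and N6 sits on the other side of that same nitrogen. In the product the new bond C3-N6 forms across the ring. A three-membered ring now shares that bond with a four-membered ring, and nothing breaks.

How did the forecast run from there? The forecaster reasoned that the flat ring would give up its pi stabilization while two small rings were being built. It expected the methyl and amino groups to stay spectators at the forming bond. The forecaster concluded that the product should lie high above the reactant. It reasoned that the transition state of such a step should look like the product, with the new bond closed most of the way. The barrier was expected to be very large, since the forecaster thought it would have to pay for the lost stabilization and for both new rings.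

Now to the calculation, geometry first. How close have the two atoms come at the saddle point? The calculation gives a C3-N6 distance of 1.88 Å at the transition state, against a C3-N6 distance of 1.46 Å at the product end of the path. The mode that carries the molecule over the top shows a single imaginary frequency of 987i cm-1, and the path runs in one stage.

How much of a bond is that? A word on definitions: bond orders are Wiberg bond orders in the IAO basis and charges are IAO charges, at B3LYP-D3(BJ)/def2-SVP. The calculation then gives a C3-N6 bond order of 0.49 at the transition state, and C3-N6 stands at 42% of its change in bond order. Around the ring it finds a C4-C3 bond order of 1.08, a C9-C4 bond order of 1.42 and a C9-N6 bond order of 1.11. The charges move too. On the carbon you find a charge of -0.10 e on C3 at the reactant end of the path and a charge of 0.18 e on C3 at the transition state. On the nitrogen you find a charge of -0.31 e on N6 at the reactant end of the path and a charge of -0.42 e on N6 at the transition state.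

Now you need an energy, and a convention for it: what follows is electronic energy at ωB97M-V/def2-TZVP on geometries from B3LYP-D3(BJ)/def2-SVP in the gas phase wherever nothing else is named, with each barrier counted from the minimum at the reactant end of the path. How high is the top? According to the calculation, on this one geometry the barrier in electronic energy above the minimum at the reactant end of the path in the gas phase comes to 104.7 kcal/mol at B3LYP-D3(BJ)/def2-SVP, 102.9 kcal/mol at M06-2X/def2-TZVP and 101.1 kcal/mol at ωB97M-V/def2-TZVP. For the bicyclic product the calculation gives a reaction energy of 75.6 kcal/mol in electronic energy between the minima at the two ends of the path at ωB97M-V/def2-TZVP//B3LYP-D3(BJ)/def2-SVP in the gas phase.

That leaves the guesses, one at a time. On the length of the forming bond: the blind forecast of 1.80 Å for C3-N6 at the transition state came out 0.08 Å too short, which counts as a hit. On where the saddle point lies along the path: the blind forecast that the transition state would be late does not hold: the saddle point is central. On the height of the climb: the blind forecast of 82.0 kcal/mol for the barrier in electronic energy above the minimum at the reactant end of the path at ωB97M-V/def2-TZVP//B3LYP-D3(BJ)/def2-SVP in the gas phase came out 19.1 kcal/mol too low.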